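`CCC(=O)c1cccc([C:5]#[N+:1][S-:9])c1.Br[C:3]#[CH:4]`

Two bonds have to be made here, C5-C4 and S9-C3, and nothing has to be broken outright. C5-N1 goes from the triple bond drawn in the starting material to a bond of a new ring, and C4-C3 goes from the triple bond of the alkyne to a ring bond as well. The whole change, with the reacting atoms labelled, is `CCC(=O)c1cccc([C:5]#[N+:1][S-:9])c1.Br[C:3]#[CH:4]>>CCC(=O)c1cccc(-[c:5]2[n:1][s:9][c:3](Br)[cH:4]2)c1`.

On one side stands `CCC(=O)c1cccc(C#[N+][S-])c1`, labelled `CCC(=O)c1cccc([C:5]#[N+:1][S-:9])c1`. It is a benzene ring carrying a linear chain of three atoms: C5 is bonded to the benzene ring, N1 is bonded to C5, and S9 is bonded to N1 at the far end. As drawn, N1 bears the formal plus charge and S9 the formal minus charge. The same benzene ring also carries a propanoyl group, an ethyl ketone, placed meta to C5.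

On the other side is bromoethyne, `C#CBr`, labelled `Br[C:3]#[CH:4]`. It is a two-carbon alkyne with different ends: C3 carries the bromine and C4 carries the hydrogen.

The product is `CCC(=O)c1cccc(-c2cc(Br)sn2)c1`, labelled `CCC(=O)c1cccc(-[c:5]2[n:1][s:9][c:3](Br)[cH:4]2)c1`. Its new ring is a five-membered isothiazole. Going round that ring, the atoms run C5, N1, S9, C3, C4 and back to C5. The bromine stays on C3, which now sits next to S9 in the ring. The hydrogen stays on C4. The benzene ring stays on C5, next to N1. The propanoyl group stays where it was on the benzene ring, meta to the new ring, and its carbonyl is drawn the same on both sides of the arrow.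

This reaction's class has a card, which rests on 41 reactions of our own computing; each is, as drawn, a 1,3-dipolar cycloaddition of a nitrile sulfide to an alkyne, and has a path that joins its two ends; all of them are computed here along the path that bonds the substituted carbon of the alkyne to the sulfur end of the dipole, and pair a nitrile sulfide with a terminal alkyne; the card was counted without this reaction, of which the same holds. A barrier counts from the separated molecules; all energies are electronic, at ωB97M-V/def2-TZVP//B3LYP-D3(BJ)/def2-SVP in the gas phase. The card's median barrier, 8.4 kcal/mol, serves as the estimate for this reaction; eight of ten of the card's barriers lie between 5.6 kcal/mol and 11.5 kcal/mol. With each member left out in turn, the median of the others misses its barrier by 1.9 kcal/mol on the mean and comes within two kcal/mol for 44% of them. Computed for this reaction itself, the barrier is 12.0 kcal/mol. That lies over the upper end of the span of the card's middle eight tenths. The estimate came out 3.6 kcal/mol too low, a miss larger than the card's mean error of 1.9 kcal/mol. At the saddle point, C5-C4 measures 2.16 Å to 2.36 Å in eight of ten of the card's reactions; the estimate, their median, is 2.24 Å, the calculated length 2.33 Å, 0.09 Å apart; S9-C3 measures 2.71 Å to 3.32 Å in eight of ten of the card's reactions; the estimate, their median, is 2.85 Å, the calculated length 2.78 Å, 0.07 Å apart. Of the two forming bonds, estimate and calculation have the same one as the longer: S9-C3. As judged by how far its bonds have changed, the saddle point is early.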